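One bond has to be made and one broken in `FC(F)(F)[C:4](=[CH2:2])/[C:6](Cl)=[CH:9]\[CH3:5]>>FC(F)(F)/[C:4]([CH3:2])=[C:6](\Cl)[CH:9]=[CH2:5]`: H5-C2 forms and H5-C5 breaks. H5 leaves C5, the methyl end of the chain, and ends on C2, the methylene end. The trifluoromethyl group stays on C4 and the chlorine stays on C6. The drawing asks for more than the moving hydrogen: C5-C9 and C6-C4 each rise to a double bond, while C9-C6 and C4-C2 each drop to a single bond. The step drawn here, read from left to right, is a [1,5]-sigmatropic hydrogen shift.

What has to be known about the structures behind these numbers? The saddle point and the minima on both sides were optimised at B3LYP-D3(BJ)/def2-SVP in the gas phase, and every other level here is a single point on those structures. That leaves two open questions. How high is the saddle point? And what does each other level give for it?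

For the numbers, unless something else is named, an energy here is an electronic energy at B3LYP-D3(BJ)/def2-SVP in the gas phase and a barrier is counted from the reactant at its lowest located minimum. The calculation finds a barrier that comes to 35.1 kcal/mol above the reactant at its lowest located minimum, in electronic energy at B3LYP-D3(BJ)/def2-SVP in the gas phase. Keep the basis set, and the first single point brings a barrier that comes to 35.7 kcal/mol above the reactant at its lowest located minimum, in electronic energy at B3LYP/def2-SVP//B3LYP-D3(BJ)/def2-SVP in the gas phase. Take another basis set, and the next single point shows a barrier that comes to 37.0 kcal/mol above the reactant at its lowest located minimum, in electronic energy at B3LYP-D3(BJ)/6-31G(d)//B3LYP-D3(BJ)/def2-SVP in the gas phase. Keep that basis set and take another functional, and the result is a barrier that comes to 38.9 kcal/mol above the reactant at its lowest located minimum, in electronic energy at M06-2X/6-31G(d)//B3LYP-D3(BJ)/def2-SVP in the gas phase. The remaining level has a functional and a basis set of its own, and its single point comes out with a barrier that comes to 39.8 kcal/mol above the reactant at its lowest located minimum, in electronic energy at ωB97X-D/6-311+G(d,p)//B3LYP-D3(BJ)/def2-SVP in the gas phase.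

Now the two ends of the path: how do reactant and product stand against each other? Between them lies a reaction energy of -0.7 kcal/mol between the reactant and the product, each at its lowest located minimum, in electronic energy at B3LYP-D3(BJ)/def2-SVP in the gas phase. The single points, in the same order, bring a reaction energy of -0.8 kcal/mol between the reactant and the product, each at its lowest located minimum, in electronic energy at B3LYP/def2-SVP//B3LYP-D3(BJ)/def2-SVP in the gas phase and a reaction energy of 0.6 kcal/mol between the reactant and the product, each at its lowest located minimum, in electronic energy at B3LYP-D3(BJ)/6-31G(d)//B3LYP-D3(BJ)/def2-SVP in the gas phase. The remaining two bring a reaction energy of 0.5 kcal/mol between the reactant and the product, each at its lowest located minimum, in electronic energy at M06-2X/6-31G(d)//B3LYP-D3(BJ)/def2-SVP in the gas phase and a reaction energy of 2.0 kcal/mol between the reactant and the product, each at its lowest located minimum, in electronic energy at ωB97X-D/6-311+G(d,p)//B3LYP-D3(BJ)/def2-SVP in the gas phase.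

A sceptic still wants each barrier set against the one from the geometry's own level, so what is the shift in each case? Taking the levels in the same order, going from B3LYP-D3(BJ)/def2-SVP to B3LYP/def2-SVP//B3LYP-D3(BJ)/def2-SVP, in electronic energy in the gas phase, moves the barrier, counted from the reactant at its lowest located minimum, by 0.6 kcal/mol: the two values count as about the same. Next, going from B3LYP-D3(BJ)/def2-SVP to B3LYP-D3(BJ)/6-31G(d)//B3LYP-D3(BJ)/def2-SVP, in electronic energy in the gas phase, raises the barrier, counted from the reactant at its lowest located minimum, by 1.9 kcal/mol. Then, going from B3LYP-D3(BJ)/def2-SVP to M06-2X/6-31G(d)//B3LYP-D3(BJ)/def2-SVP, in electronic energy in the gas phase, raises the barrier, counted from the reactant at its lowest located minimum, by 3.8 kcal/mol. Finally, going from B3LYP-D3(BJ)/def2-SVP to ωB97X-D/6-311+G(d,p)//B3LYP-D3(BJ)/def2-SVP, in electronic energy in the gas phase, raises the barrier, counted from the reactant at its lowest located minimum, by 4.7 kcal/mol.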